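Look at what hangs on the reacting atoms in `COC(=O)C[CH-:6][N+:7](C)(C)[CH2:8][CH3:1]>>[CH2:1]=[CH2:8].COC(=O)C[CH2:6][N:7](C)C`. C6 carries the formal negative charge and is bonded directly to N7, which carries the formal positive charge. N7 also holds two methyl groups and an ethyl group, with C8 as the carbon on nitrogen and C1 as the end carbon. H1 is on C1. On its other side, C6 has a methylene that leads to the methyl ester group.

On the right of the arrow, C1 and C8 have left as a two-carbon molecule, while N7 keeps its two methyl groups and C6. The former H1 now stands on C6, and the formal charges are gone. Reading across the arrow, H1-C6 forms, H1-C1 breaks and C8-N7 breaks. C1-C8 rises to a double bond.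

As drawn, from left to right, this step is an alpha',beta elimination of a free ammonium ylide over five centres, the ylide carbon taking the beta hydrogen, giving an alkene and a tertiary amine.

A barrier belongs to one saddle point, yet a chemist can quote several figures for it. How high is this one? How much does the figure move with the kind of energy behind it? And where does the step end up?

Before any figure, the ground rules: unless something else is named, an energy here is an electronic energy at ωB97M-V/def2-TZVP on geometries from B3LYP-D3(BJ)/def2-SVP in the gas phase, and a barrier is counted from the reactant at its lowest located minimum. On that footing, the calculation places the saddle point at a barrier of 16.5 kcal/mol in electronic energy above the reactant at its lowest located minimum at ωB97M-V/def2-TZVP//B3LYP-D3(BJ)/def2-SVP in the gas phase.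

The next kind of energy brings in the vibrations, and the climb comes out as a barrier of 14.0 kcal/mol in electronic energy with zero-point energy above the reactant at its lowest located minimum at ωB97M-V/def2-TZVP//B3LYP-D3(BJ)/def2-SVP in the gas phase. Taken as a shift, going from electronic energy to electronic energy with zero-point energy at B3LYP-D3(BJ)/def2-SVP in the gas phase lowers the barrier, counted from the reactant at its lowest located minimum, by 2.5 kcal/mol.

The enthalpy of activation is the heat that must be taken up at constant pressure to bring the reactant to the saddle point. For this step that figure is a barrier of 13.9 kcal/mol in enthalpy above the reactant at its lowest located minimum at ωB97M-V/def2-TZVP//B3LYP-D3(BJ)/def2-SVP in the gas phase. As a shift, going from electronic energy to enthalpy at B3LYP-D3(BJ)/def2-SVP in the gas phase lowers the barrier, counted from the reactant at its lowest located minimum, by 2.6 kcal/mol.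

Free energy comes next, and here the calculation has a barrier of 13.8 kcal/mol in free energy (harmonic, 1 atm) above the reactant at its lowest located minimum at ωB97M-V/def2-TZVP//B3LYP-D3(BJ)/def2-SVP in the gas phase. Seen as a shift, going from electronic energy to free energy (harmonic, 1 atm) at B3LYP-D3(BJ)/def2-SVP in the gas phase lowers the barrier, counted from the reactant at its lowest located minimum, by 2.7 kcal/mol.

Then comes the treatment of the low modes, which brings a barrier of 14.0 kcal/mol in free energy (low modes after Grimme, 1 atm) above the reactant at its lowest located minimum at ωB97M-V/def2-TZVP//B3LYP-D3(BJ)/def2-SVP in the gas phase. The matching shift reads this way: going from electronic energy to free energy (low modes after Grimme, 1 atm) at B3LYP-D3(BJ)/def2-SVP in the gas phase lowers the barrier, counted from the reactant at its lowest located minimum, by 2.5 kcal/mol.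

The last choice is the standard state. With harmonic modes, the step has a barrier of 13.8 kcal/mol in free energy (harmonic, 1 M) above the reactant at its lowest located minimum at ωB97M-V/def2-TZVP//B3LYP-D3(BJ)/def2-SVP in the gas phase. With the low modes treated, it has a barrier of 14.0 kcal/mol in free energy (low modes after Grimme, 1 M) above the reactant at its lowest located minimum at ωB97M-V/def2-TZVP//B3LYP-D3(BJ)/def2-SVP in the gas phase.

That leaves the far end of the path, where the ester amine and the alkene stand.

The step has a reaction energy of -34.3 kcal/mol in electronic energy between the minima at the two ends of the path at ωB97M-V/def2-TZVP//B3LYP-D3(BJ)/def2-SVP in the gas phase.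

The path also has a reaction energy of -36.2 kcal/mol in electronic energy between the minima at the two ends of the path at B3LYP-D3(BJ)/def2-SVP in the gas phase.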